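Question: which bonds change between the named atoms of this sulfoxide, and which two molecules result? The drawing `C[S@:2](=[O:9])[CH2:6][CH2:4]C1CC1>>C[S:2][OH:9].C1CC1[CH:4]=[CH2:6]` puts three partners on the sulfur S2: a methyl group, O9 through a double bond, and the methylene carbon C6. C6 is bonded to C4, a second methylene carbon, which carries the cyclopropyl group and H4. As drawn, from left to right, this step is a sulfoxide syn elimination. H4 leaves C4 for O9: H4-C4 breaks and H4-O9 forms. C6-S2 breaks in the same step. C4-C6, drawn single in the reactant, rises to a double bond. The sulfur-oxygen bond is drawn double in the reactant and single in the product. Two molecules result: methanesulfenic acid, a chain of methyl group, S2, O9 and H4, and vinylcyclopropane, whose alkene carbons are C4 and C6. A barrier is counted from the reactant at its lowest located minimum; no structure was relaxed in a solvent model: each such model acts on the gas-phase geometries as they are; barriers are told in electronic energy, at B3LYP-D3(BJ)/def2-SVP. This step has a barrier of 27.9 kcal/mol in a conductor-like polarizable continuum model of acetonitrile and one of 26.9 kcal/mol in the SMD (solvation model based on density) continuum model of acetonitrile; that makes a shift of -1.0 kcal/mol. Looking at all 96 counted steps of this class, this change of model moves the barrier by -0.8 kcal/mol in the median; -1.0 kcal/mol to -0.4 kcal/mol covers eight of ten steps; this step is one of the counted; it lies at the lower edge of that span. As for a further step of this class, to get the barrier in the SMD model of acetonitrile, take 0.8 kcal/mol off the one in the conductor-like model of acetonitrile, plus or minus 0.4 kcal/mol (so far does the span reach from its median); the margin is as wide as the shift scatters in the class and says nothing of a model's accuracy. On the present step 27.9 kcal/mol less 0.8 kcal/mol comes out at 27.1 kcal/mol; computed in the SMD model of acetonitrile, the barrier is 26.9 kcal/mol, and that leaves 0.2 kcal/mol, inside the margin; without the 0.8 kcal/mol of the rule the gap is 1.0 kcal/mol. On the same geometries the more reliable ωB97M-V/def2-TZVP puts this step's gas-phase barrier 13.1 kcal/mol higher than B3LYP-D3(BJ)/def2-SVP does.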